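`C[Si](C)(C)C[C@H:8]1[CH:4]=[CH:1][CH2:3]1>>C[Si](C)(C)C/[CH:8]=[CH:4]/[CH:1]=[CH2:3]`

`c1ccc(C[C@H:8]2[CH:4]=[CH:1][CH2:3]2)cc1>>c1ccc(C/[CH:8]=[CH:4]/[CH:1]=[CH2:3])cc1`

The two reactions shown share their class: either one, taken from left to right as drawn, is an electrocyclic ring opening of a cyclobutene.

The single change between the two structures is the group on C8: (trimethylsilyl)methyl in the (trimethylsilyl)methyl member, benzyl in the benzyl member. Left-hand side, each time: a cyclobutene carrying one substituent on a saturated ring carbon. The ring runs C8, C4, C1, C3 and back to C8, with the double bond at C4-C1 and C3 as the unsubstituted ring methylene. Right-hand side, each time: an open chain C8, C4, C1, C3 with two double bonds and C3 as its terminal methylene. For both members, C8-C3 is gone on the right, and that opens the ring. New on the right are the double bonds at C8-C4 and C1-C3, each drawn single on the left. C4-C1 is double on the left and single on the right. The changed group sits directly on C8 on both sides, so on an atom whose bonds change. On the right, it stands trans to C1 across the C8-C4 double bond. Its attachment point is a methylene carbon next to C8. Further off, beyond that methylene, stands a silicon with three methyl groups in the (trimethylsilyl)methyl member and a phenyl ring in the benzyl member.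

Lower means more negative or less positive, and a lower member is named only where the two differ by more than 1.0 kcal/mol; reactants and products keep their gas-phase structures, and the solvent model is applied to these in a single-point calculation; either member's reaction energy is a difference between the reactant and the product, each at its lowest located minimum: right-hand side less left-hand side; only the medium changes; the reaction energies stay electronic and at B3LYP-D3(BJ)/def2-SVP.

In the gas phase the (trimethylsilyl)methyl member shows a reaction energy of -15.6 kcal/mol, the benzyl member one of -12.9 kcal/mol: a difference of 2.7 kcal/mol, and the (trimethylsilyl)methyl member lies lower.

For the reaction energy in a conductor-like polarizable continuum model of toluene the calculation returns -16.2 kcal/mol for the (trimethylsilyl)methyl member and -13.4 kcal/mol for the benzyl member: a difference of 2.8 kcal/mol, and the (trimethylsilyl)methyl member lies lower.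

On paper, the benzyl member's reaction forwards and the (trimethylsilyl)methyl member's backwards add up to an exchange, whose energy is the benzyl member's reaction energy less the (trimethylsilyl)methyl member's.

Between the gas phase and the conductor-like model of toluene the shifts in reaction energy are -0.6 kcal/mol for the (trimethylsilyl)methyl member, -0.5 kcal/mol for the benzyl member; that takes the difference from +2.7 kcal/mol to +2.8 kcal/mol: a change of 0.1 kcal/mol.

From 120 reactions of this class 177 pairs were formed and counted: the median sizes are 0.4 kcal/mol for the shift of a reaction energy and 0.2 kcal/mol for the change of a difference; in eight pairs out of ten the change stays at 0.4 kcal/mol or less; for the 114 pairs that can be ranked in the gas phase, the ranking in the conductor-like model of toluene is the same in 108, reversed in none and too close to call in 6; this pair is part of that count.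

If a further pair from the class is to be judged, the difference in the gas phase serves as the estimate in the conductor-like model of toluene, to within 0.4 kcal/mol eight times out of ten; the ranking is kept in 108 of 114 ranked pairs; the 0.2 kcal/mol of a difference compares with 0.4 kcal/mol for a reaction energy on its own: at least double; what is measured is the change of medium, not the error of the continuum model.

For this pair the rule is off by 0.1 kcal/mol, a miss within the 0.4 kcal/mol that covers eight pairs in ten; the (trimethylsilyl)methyl member stays the lower member, in the gas phase and in the conductor-like model of toluene.

How often such an estimate holds was counted on some computed cases of the class; for further cases it may hold less often.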